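`C/[CH:8]=[O+:6]/[O-:9].O=[N+]([O-])/[CH:4]=[CH:3]/C1CC1`

A methyl group sits on C8 of the dipole `C/[CH:8]=[O+:6]/[O-:9]`. C8 is double-bonded to O6, which carries the formal positive charge, and O6 is bonded to O9, which carries the formal negative charge. In the alkene `O=[N+]([O-])/[CH:4]=[CH:3]/C1CC1` a nitro group sits on C4 and a cyclopropyl group on C3, and the double bond joins C3 and C4.

Which bonds can form? Two pairings are open. With the nitro-bearing carbon at carbon, C8-C4 and O9-C3 form, as in `C/[CH:8]=[O+:6]/[O-:9].O=[N+]([O-])/[CH:4]=[CH:3]/C1CC1>>C[C@@H:8]1[O:6][O:9][C@H:3](C2CC2)[C@H:4]1[N+](=O)[O-]`. With the nitro-bearing carbon at oxygen, C8-C3 and O9-C4 form, as in `C/[CH:8]=[O+:6]/[O-:9].O=[N+]([O-])/[CH:4]=[CH:3]/C1CC1>>C[C@H:8]1[O:6][O:9][C@H:4]([N+](=O)[O-])[C@H:3]1C1CC1`. In each pairing C4-C3 drops to a single bond, and C8-O6 drops to a single bond. The product of either pairing holds a five-membered ring with two neighbouring oxygens.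

Each pairing has an exo and an endo transition state. That makes four paths: the exo nitro-bearing carbon at carbon path gives `C[C@@H]1OO[C@H](C2CC2)[C@H]1[N+](=O)[O-]`, the endo nitro-bearing carbon at carbon path `C[C@@H]1OO[C@@H](C2CC2)[C@@H]1[N+](=O)[O-]`, the exo nitro-bearing carbon at oxygen path `C[C@H]1OO[C@H]([N+](=O)[O-])[C@H]1C1CC1` and the endo nitro-bearing carbon at oxygen path `C[C@@H]1OO[C@H]([N+](=O)[O-])[C@H]1C1CC1`.

How should the four rank from the structures alone? The forecaster reasoned that O9 was the nucleophilic end of the dipole and C8 the comparatively electron-poor end. It reasoned that the nitro group would make C3 the electrophilic site and leave C4 holding the developing negative charge. The forecaster expected that O9 would bond to C3 and C8 to C4, so the two paths at carbon should lie clearly below the two at oxygen. The forecaster thought that endo should lie below exo at carbon, with the nitro oxygens drawn to a partially positive C8. The endo nitro group at oxygen was thought to sit over O9 and repel it, so exo should be the less costly of the two and endo should be the highest of all.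

Energies are given in electronic energy at ωB97M-V/def2-TZVP//B3LYP-D3(BJ)/def2-SVP in the gas phase, unless something else is named, and a barrier is counted from the separated molecules. The blind forecast that the barriers would rise in the order the endo nitro-bearing carbon at carbon path, the exo nitro-bearing carbon at carbon path, the exo nitro-bearing carbon at oxygen path and the endo nitro-bearing carbon at oxygen path holds: in rising order of the barrier in electronic energy above the separated molecules at ωB97M-V/def2-TZVP//B3LYP-D3(BJ)/def2-SVP in the gas phase: the endo nitro-bearing carbon at carbon path, -8.1 kcal/mol; the exo nitro-bearing carbon at carbon path, -7.0 kcal/mol; the exo nitro-bearing carbon at oxygen path, -2.6 kcal/mol; the endo nitro-bearing carbon at oxygen path, -1.3 kcal/mol.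

Take the two paths at carbon first. The endo nitro-bearing carbon at carbon path is favoured over the exo nitro-bearing carbon at carbon path, of the paths computed: the barrier in electronic energy above the separated molecules at ωB97M-V/def2-TZVP//B3LYP-D3(BJ)/def2-SVP in the gas phase of the exo nitro-bearing carbon at carbon path lies 1.1 kcal/mol above that of the endo nitro-bearing carbon at carbon path. Across the fork, the barrier in electronic energy above the separated molecules at ωB97M-V/def2-TZVP//B3LYP-D3(BJ)/def2-SVP in the gas phase of the endo nitro-bearing carbon at carbon path lies 5.5 kcal/mol below that of the exo nitro-bearing carbon at oxygen path. With endo on both sides, the barrier in electronic energy above the separated molecules at ωB97M-V/def2-TZVP//B3LYP-D3(BJ)/def2-SVP in the gas phase of the endo nitro-bearing carbon at carbon path lies 6.8 kcal/mol below that of the endo nitro-bearing carbon at oxygen path.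

And the products, measured against the starting molecules? The calculation arrives at a reaction energy on the exo nitro-bearing carbon at carbon path of -65.5 kcal/mol in electronic energy between the separate, relaxed molecules of the two sides at ωB97M-V/def2-TZVP//B3LYP-D3(BJ)/def2-SVP in the gas phase. Beside it stands a reaction energy on the endo nitro-bearing carbon at carbon path of -65.6 kcal/mol in electronic energy between the separate, relaxed molecules of the two sides at ωB97M-V/def2-TZVP//B3LYP-D3(BJ)/def2-SVP in the gas phase. Next comes a reaction energy on the exo nitro-bearing carbon at oxygen path of -65.0 kcal/mol in electronic energy between the separate, relaxed molecules of the two sides at ωB97M-V/def2-TZVP//B3LYP-D3(BJ)/def2-SVP in the gas phase. Then comes a reaction energy on the endo nitro-bearing carbon at oxygen path of -66.5 kcal/mol in electronic energy between the separate, relaxed molecules of the two sides at ωB97M-V/def2-TZVP//B3LYP-D3(BJ)/def2-SVP in the gas phase.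

Now the transition states themselves; charges are IAO charges and bond orders are Wiberg bond orders in the IAO basis, at B3LYP-D3(BJ)/def2-SVP. The transition state is early in all four paths. In bond order, on average the two forming bonds stand at 20% of their change in bond order at the transition state of the endo nitro-bearing carbon at carbon path, and on average the two forming bonds stand at 20% of their change in bond order at the transition state of the exo nitro-bearing carbon at carbon path. For the paths at oxygen, on average the two forming bonds stand at 22% of their change in bond order at the transition state of the exo nitro-bearing carbon at oxygen path, and on average the two forming bonds stand at 23% of their change in bond order at the transition state of the endo nitro-bearing carbon at oxygen path. On synchronicity, in rising order of the synchronicity at the transition state: the endo nitro-bearing carbon at carbon path, 0.78, and the exo nitro-bearing carbon at carbon path, 0.81, about the same; the endo nitro-bearing carbon at oxygen path, 0.88, and the exo nitro-bearing carbon at oxygen path, 0.90, about the same.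

What charge does the dipole's carbon carry at these transition states? The paths at carbon show a charge of 0.18 e on C8 at the transition state of the endo nitro-bearing carbon at carbon path and a charge of 0.19 e on C8 at the transition state of the exo nitro-bearing carbon at carbon path. The paths at oxygen show a charge of 0.15 e on C8 at the transition state of the exo nitro-bearing carbon at oxygen path and a charge of 0.16 e on C8 at the transition state of the endo nitro-bearing carbon at oxygen path.

Does the charge on C8 go along with the barrier across the four paths?

Among the four paths, in every pair that differs in both, the lower barrier in electronic energy above the separated molecules at ωB97M-V/def2-TZVP//B3LYP-D3(BJ)/def2-SVP in the gas phase goes with the more positive charge on C8 at the transition state; in three further pairs the barrier differs though that charge does not.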